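The isopropyl member: `[BH3-:9][NH3+:4].CC(C)[N:6]=[C:2](C)C>>[BH2:9][NH2:4].CC(C)[NH:6][CH:2](C)C`

The (methoxycarbonyl)methyl member: `[BH3-:9][NH3+:4].COC(=O)C[N:6]=[C:2](C)C>>[BH2:9][NH2:4].COC(=O)C[NH:6][CH:2](C)C`

The two reactions shown share their class: either one, taken from left to right as drawn, is a transfer of two hydrogens from an amine borane to an imine.

Same in both members: the left-hand side pairs the amine borane, with its formal charges on B9 and N4, with an imine whose carbon C2 carries two methyl groups and whose C2-N6 bond is drawn double. The right-hand side of each holds a neutral boron-nitrogen molecule, with two hydrogens on B9 and two on N4, and a secondary amine with one hydrogen on C2 and one on N6. The bond changes are shared as well, so one account covers both. Two bonds break: H4-N4 and B9-H9. Two bonds form: H4-N6 and H9-C2. C2-N6 drops to a single bond, and the formal charges are gone on the right.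

The one changed group is the substituent on N6. In the isopropyl member it is an isopropyl group; in the (methoxycarbonyl)methyl member it is a methylene carrying the ester group. On both sides of each reaction, this group sits directly on N6, an atom whose bonds change. In the (methoxycarbonyl)methyl member, the ester group is attached through that methylene carbon, one atom removed from N6.

The four reaction energies are electronic energies, computed at B3LYP-D3(BJ)/def2-SVP; either member's reaction energy is a difference between the separate, relaxed molecules of the two sides: right-hand side less left-hand side; a difference of 1.0 kcal/mol or less is too close to call; above that, the lower reaction energy is the more negative or less positive one; the structures of reactants and products were optimised once, in the gas phase, and both media use them.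

In the gas phase the reaction energy of the isopropyl member is -25.7 kcal/mol and that of the (methoxycarbonyl)methyl member -27.9 kcal/mol: the (methoxycarbonyl)methyl member is lower in reaction energy by 2.2 kcal/mol.

The isopropyl member's reaction energy in a conductor-like polarizable continuum model of toluene amounts to -19.1 kcal/mol, the (methoxycarbonyl)methyl member's to -21.4 kcal/mol, so that the (methoxycarbonyl)methyl member lies 2.3 kcal/mol lower.

On paper, the (methoxycarbonyl)methyl member's reaction forwards and the isopropyl member's backwards add up to an exchange, whose energy is the (methoxycarbonyl)methyl member's reaction energy less the isopropyl member's.

The isopropyl member's reaction energy shifts by +6.6 kcal/mol between the gas phase and the conductor-like model of toluene; the (methoxycarbonyl)methyl member's shifts by +6.5 kcal/mol: the difference goes from -2.2 kcal/mol to -2.3 kcal/mol, a change of 0.1 kcal/mol.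

Within the class (151 counted pairs from 125 reactions), this change of medium shifts a reaction energy by 6.0 kcal/mol and the difference within a pair by 0.3 kcal/mol, median sizes; in eight pairs out of ten the difference changes by at most 0.6 kcal/mol; a lower member is named in the gas phase in 95 pairs; in the conductor-like model of toluene that member stays lower in 93, gives way in none, and the call is too close in 2; that count includes this pair.

If the pair is a new one of this class, the difference in the gas phase serves as the estimate in the conductor-like model of toluene, to within 0.6 kcal/mol eight times out of ten; the lower member stays the lower in 93 of 95 pairs that can be ranked; one reaction energy alone shifts by 6.0 kcal/mol in the median, at least double the 0.3 kcal/mol of a difference; agreement between the two settings is counted; the accuracy of the continuum model is a separate matter.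

This pair: a change of 0.1 kcal/mol in the difference, within the 0.6 kcal/mol that covers eight pairs in ten; the ranking is the same both times: the (methoxycarbonyl)methyl member lies lower in the gas phase and in the conductor-like model of toluene.

How often such an estimate holds was counted on some computed cases of the class; for further cases it may hold less often.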